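Notes to self on the cycloaddition `C[N-:7][N+:9]#[C:4]C(F)(F)F.O=C[CH:1]=[CH2:8]>>C[N:7]1[N:9]=[C:4](C(F)(F)F)[C@@H:1](C=O)[CH2:8]1`. Two bonds have to be made, C4-C1 and N7-C8. Nothing is broken outright as drawn. The other changes sit inside the two partners: C4-N9, drawn triple in `C[N-:7][N+:9]#[C:4]C(F)(F)F`, drops to a double bond in the product, and C1-C8, the double bond of `O=C[CH:1]=[CH2:8]`, drops to a single bond.

What the drawings say about the partners. In `C[N-:7][N+:9]#[C:4]C(F)(F)F` the three reacting atoms stand in a row, N7, N9, C4. N7 carries a methyl group and the formal negative charge, N9 the formal positive charge, and C4 carries the trifluoromethyl group. In `[CH2:8]=[CH:1]C=O` C1 is the alkene carbon that bears the aldehyde group and C8 is the methylene end. The trifluoromethyl-bearing carbon therefore joins the aldehyde-bearing carbon, and the methylated nitrogen joins the methylene end. The product `C[N:7]1[CH2:8][C@H:1](C=O)[C:4](C(F)(F)F)=[N:9]1` is a ring of five atoms with one double bond left in it, and C1 becomes a stereocentre. At the saddle point the reacting atoms form a ring of five atoms, and the aldehyde's carbonyl group is s-cis to the reacting C1-C8 double bond.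

Questions to carry along the path. How far apart do the two pairs of atoms stand where the bond changes start? Where on the path does the transition state lie? How high is the barrier? Do the bonds change in one go or in separate stages?

Two conventions for everything below. On energies, barriers are counted from the complex of the two partners; unless something else is named they are given in electronic energy, in the gas phase, at B3LYP-D3(BJ)/def2-SVP. On the electronic bookkeeping, the charges are IAO charges and the bond orders are of Wiberg's kind, in the IAO basis.

Start at the reactant end, and look at the two gaps that are to close. In the calculation, at 1% of the stretch of the path in which the bonds change the electronic energy at B3LYP-D3(BJ)/def2-SVP in the gas phase is 2.9 kcal/mol above the complex of the two partners, with C4-C1 at 2.73 Å (bond order 0.05), N7-C8 at 2.67 Å (0.08).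

Next thing to look at is the top of the profile, again with an eye on the same two distances and their bond orders. There, at 33% of that stretch the energy is 5.1 kcal/mol, with C4-C1 at 2.44 Å (bond order 0.19), N7-C8 at 2.29 Å (0.25). That point is the saddle point itself: the transition state comes at 33% of the stretch of the path in which the bonds change. As for its character, judged by how far the bond changes have come, the transition state is early.

On the question of stages, along the path the bonds change in one stage. For each new bond there is also a midpoint to note down: C4-C1 reaches half of its change at 59% of the stretch of the path in which the bonds change, and N7-C8 reaches half of its change at 52% of that stretch.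

Now the height. The path's own level yields a barrier in electronic energy above the complex of the two partners at B3LYP-D3(BJ)/def2-SVP in the gas phase that comes to 5.1 kcal/mol. A single-point energy on the same geometries yields a barrier in electronic energy above the complex of the two partners at ωB97M-V/def2-TZVP//B3LYP-D3(BJ)/def2-SVP in the gas phase that comes to 7.5 kcal/mol.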